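Student: How can I put a figure on this barrier from related reactions before anything is run for the molecule itself?

Tutor: Start with the bonds. The reactant is `CC1(O)N[N:5](C)[CH:4]=[CH:1]1`, a ring of five atoms in which N5 carries a methyl group and is joined to C4, and C4 is drawn with a double bond to C1. The product is `C[C@]1(O)N[N@+:5]2(C)[CH-:4][C@H:1]12`. Reading one drawing against the other, N5-C1 forms. N5 was already bonded to C4, and C4 to C1, so the new bond closes a small ring of N5, C4 and C1 inside the old one. In the product drawing N5 has a positive formal charge, C4 has a negative formal charge, and C4-C1 drops to a single bond. The carbon with the hydroxyl group and the neighbouring nitrogen with its hydrogen keep their bonds as drawn. At the saddle point the reacting atoms form a ring of three atoms.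

Now the question that makes an estimate possible: which other reactions change the same bonds?

The members of the class share this much: N5-C1 forms, and C4-C1 changes its bond order, from one reactant molecule, in the RGD1 data set, computed anew at B3LYP-D3(BJ)/def2-SVP. Nothing else is shared by rule. The numbers of the class are counted over 33 of the reactions of this class from the RGD1 data set that we have computed anew, drawn by lot, each with a path of our own that joins its two ends.

Before I name an energy, note the convention: the level is ωB97M-V/def2-TZVP//B3LYP-D3(BJ)/def2-SVP in the gas phase and the energies are given in electronic energy, unless something else is named; a barrier is counted from the minimum at the reactant end of the path.

How high do barriers lie in such a collection? The middle of the distribution is a median barrier of the class of 62.9 kcal/mol in electronic energy above the minimum at the reactant end of the path. Toward its upper end stands a 90th-percentile barrier of the class of 87.7 kcal/mol. The energy change from one end of the path to the other is described by a median reaction energy of the class of 52.7 kcal/mol in electronic energy.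

What does that say about our molecule? For this reaction, the class card's estimate of 62.7 kcal/mol for the barrier in electronic energy above the minimum at the reactant end of the path at ωB97M-V/def2-TZVP//B3LYP-D3(BJ)/def2-SVP in the gas phase, made without this reaction, came out 31.3 kcal/mol too low. How well does this kind of estimate do over the collection? The test yields a mean absolute error of 12.5 kcal/mol for the card's own estimate of the barrier in electronic energy (the median of the other members), each member left out in turn. Counted another way, for 9% of the members the left-out estimate lies within two kcal/mol of the calculated barrier.

Now to the molecule's own energies. The calculation finds a barrier of 94.0 kcal/mol in electronic energy above the minimum at the reactant end of the path at ωB97M-V/def2-TZVP//B3LYP-D3(BJ)/def2-SVP in the gas phase. The product with its two formal charges is reached with a reaction energy of 75.9 kcal/mol in electronic energy between the minima at the two ends of the path at ωB97M-V/def2-TZVP//B3LYP-D3(BJ)/def2-SVP in the gas phase. As for where the saddle point lies along the path, the transition state is central.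

Student: Can the geometry of the saddle point be estimated in the same way?

Tutor: The same collection is used, and the bond to ask about is the one that forms. Among the saddle points of the collection there is a median N5-C1 length of 1.84 Å at the transition states of the class, and also a 90th-percentile N5-C1 length of 1.94 Å. Applied to our case, the class card's estimate of 1.85 Å for N5-C1 at the transition state, made without this reaction, came out 0.03 Å too long. The optimised saddle point of this reaction has an N5-C1 distance of 1.82 Å at the transition state.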